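How high is the barrier for this azide and alkyne, and how far does that number differ from one level of theory to another?

Let us begin with the drawing, and leave the energies aside for a moment: `COC(=O)[N:8]=[N+:7]=[N-:6].FC(F)(F)OC[C:1]#[CH:2]>>COC(=O)[n:8]1[n:7][n:6][cH:2][c:1]1COC(F)(F)F`. On the left, N8 is the azide nitrogen that carries the ester group, a carbonyl carbon with a methoxy group on it. N7 stands in the middle of the chain with a formal positive charge, and N6 is the bare end with a formal negative charge. In the alkyne, C2 is the end carbon and bears one hydrogen. C1 bears the side chain, a methylene group joined through oxygen to a trifluoromethyl group.

Now read across to the right. Two bonds form, N8-C1 and N6-C2, and the atoms N8, N7, N6, C2 and C1 make up a five-membered ring. The ester group stays on N8 and the side chain stays on C1, so these two substituents end up on neighbouring ring atoms, while C2 keeps its hydrogen.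

As drawn, from left to right, this step is a 1,3-dipolar cycloaddition of an azide to an alkyne.

The saddle point and the minima on both sides were optimised at B3LYP-D3(BJ)/def2-SVP. Every other level here is a single point on those geometries. That leaves three questions for us. What barrier does the step have where its geometry was found? What do the other levels give for it? And how large is each shift?

For the energies, unless the sentence names something else, read every energy as electronic energy at B3LYP-D3(BJ)/def2-SVP in the gas phase and every barrier as measured from the separated molecules. In the calculation, the step faces a barrier that comes to 11.7 kcal/mol above the separated molecules, in electronic energy at B3LYP-D3(BJ)/def2-SVP in the gas phase. Keeping the basis set and taking the dispersion term out of the level, we have on the same geometries a barrier that comes to 17.3 kcal/mol above the separated molecules, in electronic energy at B3LYP/def2-SVP//B3LYP-D3(BJ)/def2-SVP in the gas phase. Another functional on that basis set brings a barrier that comes to 11.9 kcal/mol above the separated molecules, in electronic energy at PBE0-D3(BJ)/def2-SVP//B3LYP-D3(BJ)/def2-SVP in the gas phase. Changing functional and basis set, we come to a barrier that comes to 16.0 kcal/mol above the separated molecules, in electronic energy at M06-2X/6-31G(d)//B3LYP-D3(BJ)/def2-SVP in the gas phase. The last level, with a further functional and a further basis set, has a barrier that comes to 20.5 kcal/mol above the separated molecules, in electronic energy at ωB97X-D/def2-TZVP//B3LYP-D3(BJ)/def2-SVP in the gas phase.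

Now the reaction energies, taken in the same order. The optimised structures give a reaction energy of -69.6 kcal/mol between the separate, relaxed molecules of the two sides, in electronic energy at B3LYP-D3(BJ)/def2-SVP in the gas phase. Next in the series stands a reaction energy of -63.4 kcal/mol between the separate, relaxed molecules of the two sides, in electronic energy at B3LYP/def2-SVP//B3LYP-D3(BJ)/def2-SVP in the gas phase. Then comes a reaction energy of -78.5 kcal/mol between the separate, relaxed molecules of the two sides, in electronic energy at PBE0-D3(BJ)/def2-SVP//B3LYP-D3(BJ)/def2-SVP in the gas phase. The third of the other levels yields a reaction energy of -74.6 kcal/mol between the separate, relaxed molecules of the two sides, in electronic energy at M06-2X/6-31G(d)//B3LYP-D3(BJ)/def2-SVP in the gas phase. The series closes with a reaction energy of -67.1 kcal/mol between the separate, relaxed molecules of the two sides, in electronic energy at ωB97X-D/def2-TZVP//B3LYP-D3(BJ)/def2-SVP in the gas phase.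

That brings us back to your question about the barrier, and to the shift of each level against the level of the geometry. For the level that comes up in our list straight away, in electronic energy in the gas phase, the change from B3LYP-D3(BJ)/def2-SVP to B3LYP/def2-SVP//B3LYP-D3(BJ)/def2-SVP raises the barrier, counted from the separated molecules, by 5.6 kcal/mol. For the second of these levels, in electronic energy in the gas phase, the change from B3LYP-D3(BJ)/def2-SVP to PBE0-D3(BJ)/def2-SVP//B3LYP-D3(BJ)/def2-SVP moves the barrier, counted from the separated molecules, by 0.2 kcal/mol: the two values count as about the same. For the third, in electronic energy in the gas phase, the change from B3LYP-D3(BJ)/def2-SVP to M06-2X/6-31G(d)//B3LYP-D3(BJ)/def2-SVP raises the barrier, counted from the separated molecules, by 4.3 kcal/mol. And for the fourth, in electronic energy in the gas phase, the change from B3LYP-D3(BJ)/def2-SVP to ωB97X-D/def2-TZVP//B3LYP-D3(BJ)/def2-SVP raises the barrier, counted from the separated molecules, by 8.8 kcal/mol.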